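Bonds are the first thing to state, and this step sets them out: `[RhH2+:1]<-1<-2(<-[P:3](C)(C)CC[P:2]1(C)C)(<-[CH2:6]=[CH:5]2c1ccc(cc1)C(=O)N/N=C/c1sc(cc1)[N+]([O-])=O)<-[OH]C>>[RhH+:1]<-1(<-[OH]C)([C@H:5]([CH3:6])c2ccc(C(N/N=C/c3ccc([N+](=O)[O-])s3)=O)cc2)<-[P:2](C)(C)CC[P:3]1(C)C`. C6-H1 forms, and Rh1-H1 and Rh1-C6 pass into an agostic contact. As drawn, the step is an insertion of an alkene into one rhodium-hydrogen bond of a cationic dihydride. Reading the drawing outward from the metal, Rh1 carries H1 and a second hydride, and the alkene C5-C6 sits on it side-on. The ligands of Rh1 at the start include bis(dimethylphosphino)ethane and methanol. Each phosphorus atom bears a pair of methyl groups, a carbon bridge joins P2 to P3, and methanol reaches Rh1 through its oxygen atom. C6 is the terminal carbon of the alkene, and C5 carries a benzene ring. At the opposite position of that ring stands a carbonyl group, which leads through a pair of nitrogen atoms to an imine carbon on a thiophene ring, and a nitro group ends the chain. In the final form, C5 sits on Rh1 as an alkyl carbon and C6 is a methyl group. The complex is a cation with one charge, treated without a counterion. The alkene starts lined up with the bond from Rh1 to H1, so no turn is in the barrier. OrbMol v2 (a neural network potential) produced both energies and geometries. One arrangement of the ligands was computed.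

The forecaster saw the kind of step, the drawing and a short note on the start, and no number. It reasoned that the compact, strongly donating diphosphine left the hydrides electron-rich, while methanol stayed a weak spectator that kept Rh1 electron-poor enough to hold the alkene. It took the alignment of the alkene to mean a short slide of H1 onto C6 with little reorganisation, and it therefore looked for a low barrier. It judged the direction of addition favourable, with hydrogen going to the unhindered terminal carbon C6 and with C5 becoming a benzylic alkyl on the metal, helped by the electron-withdrawing acyl hydrazone on the ring. It thought that a contact with the ring or an agostic contact could ease the open site in the product, and that trading a pi bond and a metal-hydrogen bond for sigma bonds would run downhill, tempered by the lost hold on the alkene. It placed the saddle early to moderately early, with the bond Rh1-H1 stretched only a little.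

The answer now turns to the calculated geometries, starting with the hydride. Rh1-H1 comes to 1.62 Å at the top of the barrier, against 1.57 Å in the starting form and 1.84 Å in the final form. The guess for Rh1-H1 in the transition structure, 1.68 Å, proved 0.06 Å too long. The alkene carbons come next. Rh1-C6 moves from 2.29 Å in the starting form to 2.25 Å at the top of the barrier and to 2.32 Å in the final form. Rh1-C5 is 2.19 Å at the top of the barrier and 2.10 Å in the final form. C5-C6 runs from 1.37 Å in the starting form to 1.42 Å at the top of the barrier and to 1.49 Å in the final form. The chelate ring follows, read at each phosphorus atom in turn. In the starting form Rh1-P2 is 2.38 Å, at the top of the barrier 2.34 Å, in the final form 2.25 Å. At the top of the barrier Rh1-P3 comes to 2.29 Å; it is 2.25 Å in the starting form and 2.34 Å in the final form. The last geometric entries concern the migrating hydrogen. The angle Rh1-H1-C6 moves from 72° through about 90° at the top of the barrier to 98°. C6-H1 is 1.19 Å in the final form. The saddle-point length of C6-H1 is left out, as the method fixes it less well. It is not drawn, but at the end H1 and C6 are still held by Rh1, an agostic contact.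

The energies complete the answer. OrbMol v2 aims to copy ωB97M-V/def2-TZVPD, and a small network taught at this level on similar steps corrected its electronic energies. Zero-point energy is not part of the electronic energies, and a hydrogen moves in this step. Gas-phase electronic energy is meant, counted from the starting form. The step climbs over a barrier of 3.1 kcal/mol. The barrier belongs to one initial conformer. The forecast of 8.0 kcal/mol for the barrier was 4.9 kcal/mol too high. Counted from the start, the final form is 1.6 kcal/mol lower. On end minus start the forecaster said -12.0 kcal/mol, which is 10.4 kcal/mol too low. The profile closes with 4.7 kcal/mol for the reverse step.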